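I look at the drawing before anything else: `C[C:8](C)=[S+:2][O-:4].CC(=O)N(C)C[C:5]#[CH:6]>>CC(=O)N(C)C[C:5]1=[CH:6][C:8](C)(C)[S:2][O:4]1`. On the left, C8 carries two methyl groups and a double bond to S2. S2 carries the positive formal charge and O4 the negative one. In the second molecule, C6 is the end of the triple bond and holds one hydrogen. C5 holds a methylene group, and that leads to a nitrogen with a methyl group and an acetyl group. None of these groups is touched in the drawing.

As drawn, from left to right, this step is a 1,3-dipolar cycloaddition of a sulfine (a thiocarbonyl oxide) to an alkyne.

Now the bonds. C8-C6 forms. O4-C5 forms. C8-S2 drops to a single bond. C6-C5 is drawn triple on the left and double on the right. The product has a ring of five atoms and no formal charges.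

I fix the structures next. The saddle point and the minima on both sides were optimised at B3LYP-D3(BJ)/def2-SVP. Every other level is a single point on those structures. That leaves my questions. How high is the barrier at the level of the optimisation? What does each single point give for it? What reaction energy belongs to each level?

I need a convention before any energy. The level is B3LYP-D3(BJ)/def2-SVP in the gas phase and the energies are given in electronic energy, unless something else is named; a barrier is counted from the separated molecules.

I start with the level of the optimisation. The calculation gives a barrier of 11.1 kcal/mol in electronic energy above the separated molecules at B3LYP-D3(BJ)/def2-SVP in the gas phase. Next I change the functional and keep the basis set. This single point yields a barrier of 16.0 kcal/mol in electronic energy above the separated molecules at ωB97X-D/def2-SVP//B3LYP-D3(BJ)/def2-SVP in the gas phase. Then I keep that functional and change the basis set. Now I have a barrier of 23.8 kcal/mol in electronic energy above the separated molecules at ωB97X-D/def2-TZVP//B3LYP-D3(BJ)/def2-SVP in the gas phase.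

On to the product side, in the same order of levels. I write down a reaction energy of -62.8 kcal/mol in electronic energy between the separate, relaxed molecules of the two sides at B3LYP-D3(BJ)/def2-SVP in the gas phase. Then comes a reaction energy of -66.9 kcal/mol in electronic energy between the separate, relaxed molecules of the two sides at ωB97X-D/def2-SVP//B3LYP-D3(BJ)/def2-SVP in the gas phase. The last entry is a reaction energy of -48.6 kcal/mol in electronic energy between the separate, relaxed molecules of the two sides at ωB97X-D/def2-TZVP//B3LYP-D3(BJ)/def2-SVP in the gas phase.

Back to the saddle point. I set each single point against the level of the optimisation, one at a time. For the change of functional, going from B3LYP-D3(BJ)/def2-SVP to ωB97X-D/def2-SVP//B3LYP-D3(BJ)/def2-SVP, in electronic energy in the gas phase, raises the barrier, counted from the separated molecules, by 4.9 kcal/mol. For the change of functional and basis set, going from B3LYP-D3(BJ)/def2-SVP to ωB97X-D/def2-TZVP//B3LYP-D3(BJ)/def2-SVP, in electronic energy in the gas phase, raises the barrier, counted from the separated molecules, by 12.6 kcal/mol.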